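The groups around the reacting atoms can be read off the drawing of the step, `O=C(C(F)(F)F)[c:3]1nc[cH:1][n:6][n:8]1.C1COC(C[C:2]#[CH:4])O1>>O=C(C(F)(F)F)[c:3]1nc[cH:1][cH:4][c:2]1CC1OCCO1.[N:6]#[N:8]`. On the six-membered ring, a carbonyl group carrying a trifluoromethyl group sits on C3, whose ring neighbours are N8 and a third ring nitrogen. C1 bears a hydrogen and is bonded to N6. In the other molecule, C4 is the hydrogen-bearing end of the alkyne, while C2 carries a methylene group leading to a five-membered ring with two oxygens. Partner A is `O=C([c:3]1nc[cH:1][n:6][n:8]1)C(F)(F)F`, which bears C1, C3, N6 and N8, and partner B is `[CH:4]#[C:2]CC1OCCO1`, which bears C2 and C4.

Two bonds have to form, C3-C2 and C1-C4, and two have to break, C3-N8 and N6-C1, and N8 and N6 leave as dinitrogen. As drawn, from left to right, this step is a Diels-Alder reaction of a triazine or pyridazine with an alkyne in which dinitrogen leaves in the same kinetic step. From the saddle point the path followed at this level leads down to the aromatic ring and dinitrogen and passes the bicyclic adduct's geometry without stopping at a minimum.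

C3 carries the carbonyl group and C1 a hydrogen. How long are the two new contacts at the saddle point, and how long are the two ring bonds that must go? The optimised structure has C3-C2 at 2.52 Å and C1-C4 at 1.97 Å and C3-N8 at 1.38 Å and N6-C1 at 1.40 Å at the transition state.

How far has each bond travelled by then? The charges are IAO charges and the bond orders are of Wiberg's kind, in the IAO basis, at B3LYP-D3(BJ)/def2-SVP. In those terms, the bond order of C1-C4 at the transition state, 0.46, is larger than that of C3-C2, 0.22, and along the path C1-C4 changes before C3-C2. For the forming pair, C1-C4 stands at 32% of its change in bond order at the transition state, and C3-C2 stands at 16% of its change in bond order. On the breaking side, the bond order of C3-N8 at the transition state, 1.23, and that of N6-C1, 1.20, are about the same, and along the path C3-N8 and N6-C1 change together.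

Where does that place the saddle point between the two ends? Here on average the four forming and breaking bonds stand at 20% of their change in bond order at the transition state, and the transition state is early. As for the course of the whole path, the path runs in two stages through a single transition state, with no minimum between them.

Which partner gives electrons? At the saddle point, partner B has given up 0.15 e of charge at the transition state, and partner A has taken up 0.15 e of charge at the transition state. Among the frontier orbitals, the gap from the HOMO of partner A to the LUMO of partner B at B3LYP-D3(BJ)/def2-SVP, 8.2 eV, is larger than the gap from the HOMO of partner B to the LUMO of partner A at B3LYP-D3(BJ)/def2-SVP, 3.7 eV.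

How high is the climb? For the energies, the setting, unless another is named: free energy (low modes after Grimme, 1 atm), ωB97M-V/def2-TZVP//B3LYP-D3(BJ)/def2-SVP, the gas phase, with a barrier measured from the separated molecules. The calculation gives a barrier that comes to 36.0 kcal/mol above the separated molecules, in free energy (low modes after Grimme, 1 atm) at ωB97M-V/def2-TZVP//B3LYP-D3(BJ)/def2-SVP in the gas phase.

What does it cost to bend each partner into shape, and what comes back from their contact? Here the 23.0 kcal/mol of electronic energy to distort partner A, the 14.4 kcal/mol of electronic energy to distort partner B and the electronic interaction energy of -25.9 kcal/mol between them add up to the barrier of 11.5 kcal/mol in electronic energy above the separated molecules at B3LYP-D3(BJ)/def2-SVP in the gas phase.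

Where does the step end? Its two sides stand apart by a -102.5 kcal/mol reaction energy between the separate, relaxed molecules of the two sides, in free energy (low modes after Grimme, 1 atm) at ωB97M-V/def2-TZVP//B3LYP-D3(BJ)/def2-SVP in the gas phase.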